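`Br[c:1]1o[cH:3][cH:6][cH:8]1.COC(OC)[CH:5]=[O:2]`

Student: When the bromo group on C1 gives way to a methylthio group, what happens to this cycloaddition with the aldehyde?

Tutor: Let us begin with what stays the same. The partner in both reactions is the aldehyde `COC([CH:5]=[O:2])OC`, with its carbonyl group C5-O2 and its dimethoxymethyl group on C5. The ring skeleton of the other molecule stays as well: five ring atoms, with C1 and C3 as the two carbons joined to the ring oxygen. Here is the bromo reaction as drawn: `Br[c:1]1o[cH:3][cH:6][cH:8]1.COC(OC)[CH:5]=[O:2]>>COC(OC)[C@H:5]1[C@H:3]2O[C@:1](Br)([CH:8]=[CH:6]2)[O:2]1`. Two new bonds form in the same step, C3-C5 and C1-O2. C5-O2 drops to a single bond, and in the ring C6-C8 rises to a double bond while C3-C6 and C8-C1 drop to single bonds.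

Only one thing differs. The bromo partner `Br[c:1]1[cH:8][cH:6][cH:3]o1` becomes the methylthio partner `CS[c:1]1[cH:8][cH:6][cH:3]o1`. The group stands directly on C1, an atom that gains a bond. That leaves some open questions. How high is the barrier for each member? What happens at each of the two new bonds? Where does the charge go?

Take the energies now. Throughout, energies are given in electronic energy at ωB97M-V/def2-TZVP//B3LYP-D3(BJ)/def2-SVP in the gas phase and a barrier is counted from the separated molecules, unless something else is named. The members are compared by their exo transition states, and the endo ones are left out. Going from the bromo member to the methylthio member lowers the barrier in electronic energy above the separated molecules at ωB97M-V/def2-TZVP//B3LYP-D3(BJ)/def2-SVP in the gas phase by 4.4 kcal/mol, from 20.4 kcal/mol to 16.0 kcal/mol.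

Next come the two transition states. By bond order is meant the Wiberg bond order in the IAO basis, by charge the IAO charge, at B3LYP-D3(BJ)/def2-SVP. The group stands on C1. The bond to look at now is therefore C1-O2. How long is it in each member? In the optimised structures, C1-O2 at the transition state of the bromo member, 2.08 Å, is shorter than that bond at the transition state of the methylthio member, 2.15 Å. The other new bond, C3-C5, lies at the opposite side of the ring oxygen. What is its length? Here C3-C5 at the transition state of the bromo member, 1.83 Å, is longer than that bond at the transition state of the methylthio member, 1.77 Å.

Within each member, which new bond has come further? The calculation finds that at the transition state of the bromo member, C3-C5 is further along than C1-O2, and C3-C5 is further along than C1-O2 at the transition state of the methylthio member. As for the place on the path, the transition state is central in both members.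

Where does the step end? For the two products, the reaction energy in electronic energy between the separate, relaxed molecules of the two sides at ωB97M-V/def2-TZVP//B3LYP-D3(BJ)/def2-SVP in the gas phase for the bromo member, -5.0 kcal/mol, and that for the methylthio member, -4.7 kcal/mol, are about the same.

Now the charges on the reacting atoms. The two members are about the same in the charge on C3 and the charge on C5, all at the transition state. At C1, the atom that carries the group, the charge on C1 at the transition state of the methylthio member, 0.17 e, is more negative than that at the transition state of the bromo member, 0.21 e. O2 stands at the other end of the new bond to C1. There the charge on O2 at the transition state of the methylthio member, -0.55 e, is more negative than that at the transition state of the bromo member, -0.50 e.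

Does the barrier go along with the charge on O2 in this pair?

In this pair the lower barrier in electronic energy above the separated molecules at ωB97M-V/def2-TZVP//B3LYP-D3(BJ)/def2-SVP in the gas phase goes with the more negative charge on O2 at the transition state.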